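Start with what the forecaster had in front of it: the structures, the bonds that change, the level, the medium and what was asked. It had nothing from the calculation, and that goes for energies and distances alike.

The step as drawn: `CC[S:2][O:3][CH2:8][C:4]#[C:9]c1ccc(C(F)(F)F)cc1>>CC[S@@:2](=[O:3])[C:9](c1ccc(C(F)(F)F)cc1)=[C:4]=[CH2:8]`. As drawn, from left to right, this step is a [2,3]-sigmatropic rearrangement of a propargylic sulfenate to an allenyl sulfoxide.

Reading the left side along the chain: the ethyl group sits on S2, S2 is joined to O3, O3 to the methylene carbon C8, C8 to the alkyne carbon C4, and C4 is triple-bonded to C9, which carries the aryl ring with its trifluoromethyl group. On the right side, S2 still bears the ethyl group, now has a double bond to O3, and has a new bond to C9. C9, C4 and C8 make up the allene, with C8 as its methylene end. So C9-S2 forms and C8-O3 breaks. As drawn, C9-C4 goes from triple to double, while C4-C8 and O3-S2 each gain double-bond character. The five atoms S2, O3, C8, C4 and C9 are the ones to watch.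

The forecaster reasoned that a weak sulfur-oxygen single bond plus an alkyne would go over into a strong sulfur-oxygen double bond plus an allene. The forecaster judged the step to be clearly exothermic. It concluded that the transition state should resemble the reactant. The carbon-oxygen bond was expected to be only moderately stretched at that point, and the carbon-sulfur bond was expected to be still long. The forecaster reasoned that the aryl ring on C9 should help with negative charge building at C9 and that the barrier should come down somewhat from that. The forecaster concluded that the transition state would be early.

Now the calculation. What follows is electronic energy at ωB97M-V/def2-TZVP on geometries from B3LYP-D3(BJ)/def2-SVP in the gas phase, with each barrier counted from the minimum at the reactant end of the path, wherever nothing else is named.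

How high is the climb from the reactant? One set of structures, the saddle point and the minima on both sides as optimised at B3LYP-D3(BJ)/def2-SVP, gives a barrier in electronic energy above the minimum at the reactant end of the path in the gas phase of 21.2 kcal/mol at B3LYP-D3(BJ)/def2-SVP, 16.4 kcal/mol at B3LYP-D3(BJ)/def2-TZVP, 26.3 kcal/mol at M06-2X/6-31G(d), 24.1 kcal/mol at ωB97X-D/6-311+G(d,p) and 21.0 kcal/mol at ωB97M-V/def2-TZVP. The blind forecast of 16.0 kcal/mol for the barrier in electronic energy above the minimum at the reactant end of the path at ωB97M-V/def2-TZVP//B3LYP-D3(BJ)/def2-SVP in the gas phase lies 5.0 kcal/mol under the calculated value.

For the step as a whole, the calculation has a -2.4 kcal/mol reaction energy in electronic energy between the minima at the two ends of the path at ωB97M-V/def2-TZVP//B3LYP-D3(BJ)/def2-SVP in the gas phase. At this level, the step is less exothermic than the forecaster expected. The path has a single stage, and its saddle point has a single imaginary frequency of 375i cm-1.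

On to the geometry, taking the breaking bond to begin with. The optimised structures have a C8-O3 distance of 1.43 Å at the reactant end of the path and a C8-O3 distance of 1.80 Å at the transition state. The forecast of 1.95 Å for C8-O3 is 0.15 Å longer than the calculated value and counts as a hit.

Then the forming bond, where the path has a C9-S2 distance of 1.86 Å at the product end of the path and a C9-S2 distance of 2.19 Å at the transition state. On that distance, the forecast of 2.45 Å for C9-S2 is 0.26 Å longer than the calculated value.

What about the motion across the saddle point? Of the stretching of the two forming and breaking bonds in the imaginary mode, C8-O3 makes up 92%.

Bonding comes next. Bond orders are Wiberg bond orders in the IAO basis and charges are IAO charges, at B3LYP-D3(BJ)/def2-SVP. The two bonds that form and break stand as C9-S2 with a bond order of 0.48 at the transition state and C8-O3 with a bond order of 0.54. The remaining three bonds on the list appear as C4-C8 with a bond order of 1.38, O3-S2 with a bond order of 1.09 and C9-C4 with a bond order of 2.16.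

The charges on the sulfur-oxygen pair are worth noting down as well. Sulfur carries 0.31 e on S2 at the reactant end of the path and 0.70 e on S2 at the transition state. Oxygen carries -0.50 e on O3 at the reactant end of the path and -0.64 e on O3 at the transition state.

How far along is the saddle point, then? C9-S2 has made 61% of its change in bond order, while C8-O3 has made 44% of its change in bond order. At the transition state, C9-S2 is further along than C8-O3. On average the two forming and breaking bonds stand at 53% of their change in bond order at the transition state. The blind forecast that the transition state would be early does not hold: the saddle point is central.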